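`C/N=[CH:8]\[C:3](=[O:5])[NH:6]C`

Which of the bonds N6-C8, C3-C8, N6-C3 and C3-O5 are made and broken in `C/N=[CH:8]\[C:3](=[O:5])[NH:6]C>>[O+:5]#[C-:3].C/N=[CH:8]\[NH:6]C`, and what sits at the atoms that carry them?

In this step, as in every member of its class, a carbon-nitrogen bond forms, a carbon-carbon bond breaks, a carbon-nitrogen bond breaks and a carbon-oxygen double bond becomes a triple bond; the members are steps that start from one molecule, all from a public data set and recomputed here. Of a structure only the changing bonds, and which of them have an atom in common, decide on membership; 10 non-hydrogen atoms is the largest member's size.

The reactant `C/N=[CH:8]\[C:3](=[O:5])[NH:6]C` is a single open-chain molecule with C3 as a carbonyl carbon: C3 bears O5 by a double bond and is joined to C8 and to N6 by single bonds. C8 carries one hydrogen and a double bond to a nitrogen that bears a methyl group. N6 carries one hydrogen and a second methyl group, and with C3 and O5 it makes up an amide unit. As drawn, N6 and C8 stand on either side of C3 and share no bond. The new bond N6-C8 forms, and C3-C8 and N6-C3 break in the same step. At the saddle point three of the four labelled atoms form a ring, and the other labelled atom lies outside it. Two molecules leave the step. One is carbon monoxide, `[C-:3]#[O+:5]`, where C3 bears O5 by a triple bond, with a formal negative charge on C3 and a formal positive charge on O5. The other is `C/N=[CH:8]\[NH:6]C`, where C8 is joined directly to N6.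

The two barriers are taken from the minimum at the reactant end of the path; one level serves throughout, B3LYP-D3(BJ)/def2-SVP in the gas phase, for geometries and harmonic frequencies too; in this class one molecule passes through the saddle point. To the electronic barrier is added the change in zero-point energy, the energy that a molecule's vibrations keep even at absolute zero. In electronic energy the barrier is 76.0 kcal/mol, with zero-point energy 73.2 kcal/mol: this step's correction comes to -2.8 kcal/mol. The class is counted over 61 steps: their median correction is -3.0 kcal/mol, and four in five of them fall between -3.6 kcal/mol and -2.3 kcal/mol; the step told here lies inside that range. Taking 3.0 kcal/mol off the electronic barrier of each of these steps gave the one with zero-point energy to within 0.7 kcal/mol in at least four cases in five: the margin to keep. Applied here the rule yields 73.0 kcal/mol, the calculation 73.2 kcal/mol; that leaves 0.2 kcal/mol, which is inside the margin.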